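I start with the ring in which the bonds change, and I write the step down: `C[C:8](C#N)=[N+:3]=[N-:2].CN(c1ccccc1)[C:1]#[N:9]>>CN(c1ccccc1)[C:1]1=[N:9][N:2]=[N:3][C@:8]1(C)C#N`. At the saddle point the reacting atoms form a ring of five atoms: C8, N3, N2, N9 and C1. As drawn, from left to right, this step is a 1,3-dipolar cycloaddition of a diazo compound to a cyano group.

I read the left side. C8 carries a methyl group and a cyano group, and it is doubly bonded to N3. N3 is doubly bonded to the terminal N2, with the positive formal charge on N3 and the negative one on N2. In the other molecule, C1 is triply bonded to N9 and carries a nitrogen with a methyl group and a phenyl group. Now the right side. Two bonds form: C8-C1 and N2-N9. C8-N3 drops to a single bond. The triple bond C1-N9 is a double bond in the product. C8 now has four neighbours: N3, C1, the methyl group and the cyano group. That cyano group is drawn alike on both sides.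

The saddle point and the minima on both sides were optimised at B3LYP-D3(BJ)/def2-SVP, in the gas phase. Every other level here is a single point on those structures. Two questions stay open. How high is this saddle point above the separated molecules? How far does that number differ from level to level? Here the level is B3LYP-D3(BJ)/def2-SVP in the gas phase, energies are told in electronic energy and a barrier is measured from the separated molecules, save where something else is named.

I take the shifts next. I begin with the level that changes the basis set alone. With B3LYP-D3(BJ)/def2-SVP as the reference, B3LYP-D3(BJ)/def2-TZVP//B3LYP-D3(BJ)/def2-SVP gives a barrier, counted from the separated molecules, that is 2.8 kcal/mol higher, in electronic energy in the gas phase. Then I take the level that keeps the basis set and changes the functional. With B3LYP-D3(BJ)/def2-SVP as the reference, ωB97X-D/def2-SVP//B3LYP-D3(BJ)/def2-SVP gives a barrier, counted from the separated molecules, that is 3.0 kcal/mol higher, in electronic energy in the gas phase. Last comes the level where both parts of the name differ. With B3LYP-D3(BJ)/def2-SVP as the reference, M06-2X/6-311+G(d,p)//B3LYP-D3(BJ)/def2-SVP gives a barrier, counted from the separated molecules, that is 3.7 kcal/mol higher, in electronic energy in the gas phase.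

Now the barriers themselves, in the same order. The calculation has a barrier of 23.2 kcal/mol at B3LYP-D3(BJ)/def2-SVP in the gas phase, in electronic energy, above the separated molecules. For the second level I write down a barrier of 26.0 kcal/mol at B3LYP-D3(BJ)/def2-TZVP//B3LYP-D3(BJ)/def2-SVP in the gas phase, in electronic energy, above the separated molecules. The third level carries a barrier of 26.2 kcal/mol at ωB97X-D/def2-SVP//B3LYP-D3(BJ)/def2-SVP in the gas phase, in electronic energy, above the separated molecules. The fourth level carries a barrier of 26.9 kcal/mol at M06-2X/6-311+G(d,p)//B3LYP-D3(BJ)/def2-SVP in the gas phase, in electronic energy, above the separated molecules.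

One question remains: what separates the two ends of the step, the product and the two starting molecules? I keep the same order of levels. For this step I note a -15.7 kcal/mol reaction energy at B3LYP-D3(BJ)/def2-SVP in the gas phase, in electronic energy, between the separate, relaxed molecules of the two sides. Next comes a -11.5 kcal/mol reaction energy at B3LYP-D3(BJ)/def2-TZVP//B3LYP-D3(BJ)/def2-SVP in the gas phase, in electronic energy, between the separate, relaxed molecules of the two sides. The third entry is a -21.6 kcal/mol reaction energy at ωB97X-D/def2-SVP//B3LYP-D3(BJ)/def2-SVP in the gas phase, in electronic energy, between the separate, relaxed molecules of the two sides. The fourth entry is a -16.4 kcal/mol reaction energy at M06-2X/6-311+G(d,p)//B3LYP-D3(BJ)/def2-SVP in the gas phase, in electronic energy, between the separate, relaxed molecules of the two sides.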